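Let us put the reaction on the board and read it before we say anything about energies: `C1CC1[N+:2](=[CH2:4])[O-:1].FC(F)C[C:7]#[CH:3]>>FC(F)C[C:7]1=[CH:3][O:1][N:2](C2CC2)[CH2:4]1`. O1 and C4 are the two ends of the nitrone, and both are bonded to N2. The cyclopropyl group sits on N2 as well, so it stands next to both reacting atoms and on neither of them. In the partner, C3 is the terminal alkyne carbon and C7 carries the chain that ends in two fluorines. Two bonds form, C4-C7 and O1-C3. The drawn product holds a five-membered ring. Our second member keeps all of this and puts an ethyl group on N2, in `C=[N+]([O-])CC`.

What would we say from the structures alone? The forecaster reasoned that the effect of the group would run through nitrogen. It reasoned that a cyclopropyl group should conjugate somewhat more than an ethyl group. It expected that conjugation to stabilise the nitrone reactant a little more than the transition structure. The forecaster assumed that the shapes of the two groups would make a negligible difference. The forecaster concluded that the two barriers would be the same. It guessed a figure for the gap and expected the ethyl member to have the lower barrier.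

The level is ωB97M-V/def2-TZVP//B3LYP-D3(BJ)/def2-SVP in the gas phase, the energies are given in electronic energy and a barrier is counted from the separated molecules, unless something else is named. On the two barriers, the blind forecast that the two barriers would come out about the same does not hold: the barrier in electronic energy above the separated molecules at ωB97M-V/def2-TZVP//B3LYP-D3(BJ)/def2-SVP in the gas phase for the cyclopropyl member, 13.8 kcal/mol, is higher than that for the ethyl member, 12.6 kcal/mol. The blind forecast of 0.5 kcal/mol for the gap between the two barriers in electronic energy above the separated molecules at ωB97M-V/def2-TZVP//B3LYP-D3(BJ)/def2-SVP in the gas phase came out 0.7 kcal/mol too small. Written as one line on the board, the barrier in electronic energy above the separated molecules at ωB97M-V/def2-TZVP//B3LYP-D3(BJ)/def2-SVP in the gas phase of the cyclopropyl member lies 1.2 kcal/mol above that of the ethyl member.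

Now, how do the two transition states look? Bond orders are Wiberg bond orders in the IAO basis and charges are IAO charges, at B3LYP-D3(BJ)/def2-SVP. The group stands on N2, and N2 holds both C4 and O1. We ask about C4-C7, then O1-C3, and then the charges on the reacting atoms. Setting the members side by side, the two members are about the same in the share of its change in bond order that C4-C7 has made, the share of its change in bond order that O1-C3 has made, the charge on C4, the charge on O1, the charge on C7 and the charge on C3, all at the transition state. Inside the ethyl member, C4-C7 and O1-C3 are about equally far along at the transition state of the ethyl member. On the position along the path, the transition state is early in both members.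

The step ends at the ring, here `FC(F)CC1=CON(C2CC2)C1` for the cyclopropyl member and `CCN1CC(CC(F)F)=CO1` for the ethyl member. For these two ends, the reaction energy in electronic energy between the separate, relaxed molecules of the two sides at ωB97M-V/def2-TZVP//B3LYP-D3(BJ)/def2-SVP in the gas phase for the ethyl member, -50.7 kcal/mol, and that for the cyclopropyl member, -51.2 kcal/mol, are about the same. We finish at the geometry's own level, where the barrier in electronic energy above the separated molecules at B3LYP-D3(BJ)/def2-SVP in the gas phase for the ethyl member, 6.9 kcal/mol, is lower than that for the cyclopropyl member, 8.3 kcal/mol.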